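`CC(C)[C:4]1=[CH:8][CH:9]=[CH:3][S:5][C:1]1(C)C`

A: Look at the sulfur end of the ring. S5 is bonded to C1, a saturated carbon that carries two methyl groups, and C1 is bonded to C4, which carries an isopropyl group.

B: And the other neighbour of sulfur?

A: That is C3, with one hydrogen, joined by a double bond to C9. C9 and C8 each carry one hydrogen as well, and C8 is joined by a double bond to C4. The ring as drawn has six atoms. The step runs `CC(C)[C:4]1=[CH:8][CH:9]=[CH:3][S:5][C:1]1(C)C>>CC(C)[C:4](/[CH:8]=[CH:9]\[CH:3]=[S:5])=[C:1](C)C`.

B: What kind of step does that make it?

A: The step drawn here, read from left to right, is a six-electron ring opening of a 2H-thiopyran, in which the bond from sulfur to the saturated ring carbon breaks, to an open-chain thiocarbonyl compound with a cis middle double bond.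

B: Read the bonds off the drawing for me.

A: S5-C1 breaks. S5-C3 rises to a double bond, C1-C4 rises to a double bond, and C8-C9 rises to a double bond. C4-C8 drops to a single bond, and C9-C3 drops to a single bond.

B: Where does the geometry come from?

A: The saddle point and the minima on both sides were optimised at B3LYP-D3(BJ)/def2-SVP in the gas phase. Every other level is a single point on those geometries.

B: Then three questions stay open. How high is the barrier at that level, what is the reaction energy, and how far does each number differ at the other two levels?

A: Take the geometry's own level. What follows is electronic energy at B3LYP-D3(BJ)/def2-SVP in the gas phase wherever nothing else is named, with each barrier counted from the reactant at its lowest located minimum. For this ring opening the calculation has a barrier of 22.6 kcal/mol in electronic energy above the reactant at its lowest located minimum at B3LYP-D3(BJ)/def2-SVP in the gas phase. The step as a whole carries a 15.6 kcal/mol reaction energy in electronic energy between the separate, relaxed molecules of the two sides at B3LYP-D3(BJ)/def2-SVP in the gas phase.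

B: Next comes M06-2X/6-311+G(d,p). What stands there for the barrier?

A: On the same geometries the calculation arrives at a barrier of 28.3 kcal/mol in electronic energy above the reactant at its lowest located minimum at M06-2X/6-311+G(d,p)//B3LYP-D3(BJ)/def2-SVP in the gas phase. For the step as a whole it yields a 17.0 kcal/mol reaction energy in electronic energy between the separate, relaxed molecules of the two sides at M06-2X/6-311+G(d,p)//B3LYP-D3(BJ)/def2-SVP in the gas phase. Going from B3LYP-D3(BJ)/def2-SVP to M06-2X/6-311+G(d,p)//B3LYP-D3(BJ)/def2-SVP, in electronic energy in the gas phase, raises the barrier, counted from the reactant at its lowest located minimum, by 5.7 kcal/mol.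

B: And M06-2X/def2-TZVP, with its other basis set?

A: Here, on those geometries again, the computed result is a barrier of 29.4 kcal/mol in electronic energy above the reactant at its lowest located minimum at M06-2X/def2-TZVP//B3LYP-D3(BJ)/def2-SVP in the gas phase. The step as a whole comes with a 17.7 kcal/mol reaction energy in electronic energy between the separate, relaxed molecules of the two sides at M06-2X/def2-TZVP//B3LYP-D3(BJ)/def2-SVP in the gas phase. Going from B3LYP-D3(BJ)/def2-SVP to M06-2X/def2-TZVP//B3LYP-D3(BJ)/def2-SVP, in electronic energy in the gas phase, raises the barrier, counted from the reactant at its lowest located minimum, by 6.8 kcal/mol.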